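`CC(=O)c1ccc([C@@H:2]([CH3:4])[O:6][CH:7]=[O:1])cc1>>CC(=O)c1ccc([CH:2]=[CH2:4])cc1.[O:6]=[CH:7][OH:1]`

`COc1ccccc1[C@@H:2]([CH3:4])[O:6][CH:7]=[O:1]>>COc1ccccc1[CH:2]=[CH2:4].[O:6]=[CH:7][OH:1]`

The two reactions drawn here belong to one class: read from left to right, each is an ester pyrolysis (syn elimination of an acid from a carboxylic or carbonic ester).

The 4-acetylphenyl member and the 2-methoxyphenyl member share one reacting core: a formate ester in which O6 joins the formyl carbon C7 to C2, a carbon that carries a hydrogen, the methyl carbon C4 and an aryl ring. C7 is double-bonded to O1, and H4 is one of the three hydrogens on C4. In both reactions H4-O1 forms, while H4-C4 and C2-O6 break. C4-C2 rises to a double bond, O6-C7 rises to a double bond, and C7-O1 drops to a single bond. The reacting atoms C2, C4, H4, O1, C7 and O6 form a ring of six atoms at the transition state. The one group that is changed is the aryl group on C2, an atom that loses a bond. In the 4-acetylphenyl member the ring carries an acetyl group opposite the ring carbon bonded to C2; in the 2-methoxyphenyl member it carries a methoxy group on the ring atom next to that carbon. Each reaction gives formic acid, with O1 now bearing the former H4, and a styrene in which C2 and C4 form the vinyl group and the acetyl or methoxy substituent stays in place.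

Gaps of 1.0 kcal/mol or less are left uncalled; for either member a barrier is the height above the reactant at its lowest located minimum; the energies at both levels rest on the geometries optimised at B3LYP-D3(BJ)/def2-SVP; the barriers are given in electronic energy, in the gas phase. At B3LYP-D3(BJ)/def2-SVP the calculation gives 43.8 kcal/mol for the 4-acetylphenyl member and 43.0 kcal/mol for the 2-methoxyphenyl member; with 0.8 kcal/mol between the two, the barriers are too close to call. The 4-acetylphenyl member's barrier stands at 42.5 kcal/mol and the 2-methoxyphenyl member's at 41.1 kcal/mol at B3LYP-D3(BJ)/def2-TZVP; between the two lies a gap of 1.4 kcal/mol, the 2-methoxyphenyl member being the lower. From B3LYP-D3(BJ)/def2-SVP to B3LYP-D3(BJ)/def2-TZVP the 4-acetylphenyl member's barrier moves by -1.3 kcal/mol and the 2-methoxyphenyl member's by -1.9 kcal/mol; the gap between the two, counted as the 2-methoxyphenyl member's barrier less the 4-acetylphenyl member's, changes from -0.8 kcal/mol to -1.4 kcal/mol, by 0.6 kcal/mol. With 157 pairs of 169 reactions of this class counted, the same change of level moves a barrier by 1.2 kcal/mol in the median and a pair's gap by 0.5 kcal/mol, sizes without sign; eight of ten gaps move by 1.2 kcal/mol or less; 105 of the pairs have a gap that is called at B3LYP-D3(BJ)/def2-SVP: at B3LYP-D3(BJ)/def2-TZVP the order is kept in 94 of these, turned round in none and too close to call in 11; the count takes in this pair too. As for a further pair of this class, what the gap is at B3LYP-D3(BJ)/def2-SVP serves as the estimate at B3LYP-D3(BJ)/def2-TZVP, and eight of ten stay within 1.2 kcal/mol of that; the barriers themselves move at least twice as far: 1.2 kcal/mol in the median against 0.5 kcal/mol; none of these numbers says how accurate either level is. Here the gap moves by 0.6 kcal/mol, which is within the allowance of 1.2 kcal/mol; too close to call at B3LYP-D3(BJ)/def2-SVP, the pair's order is called at B3LYP-D3(BJ)/def2-TZVP: the 2-methoxyphenyl member has the lower barrier.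

How often such an estimate holds was counted on some computed cases of the class; for further cases it may hold less often.

With the geometries unchanged, a better level, ωB97M-V/def2-TZVP, gives barriers of 50.2 kcal/mol for the 4-acetylphenyl member and 49.2 kcal/mol for the 2-methoxyphenyl member.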